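At the reactant end of the path, before any bond has started to change, the whole task lies in the reaction as drawn: `COC[C:5]1=[CH:9][C:4](=O)[C@@H:6]1C#N>>COC/[C:5]([CH:9]=[C:4]=O)=[CH:6]/C#N`.

As drawn, from left to right, this step is an electrocyclic ring opening of a cyclobutenone to a vinylketene.

What is the molecule on the left? It is a four-membered ring of carbon atoms, with one ketone carbonyl and one carbon-carbon double bond in the ring. Going round by label, C5 is doubly bonded to C9, C9 is singly bonded to the carbonyl carbon C4, C4 is singly bonded to C6, and C6 is singly bonded back to C5. All four ring atoms take part in the change.

What does each of these atoms carry? C5 bears a methoxymethyl group, attached through its methylene carbon. C9 bears a hydrogen. C4 bears the carbonyl oxygen and has no other substituent outside the ring. C6 bears a cyano group and a hydrogen, and it is the one saturated ring carbon, drawn with a defined configuration. The ring bond C4-C6 thus joins the carbonyl carbon to the carbon that carries the cyano group, and C6 is also bonded to C5, the carbon that carries the methoxymethyl group.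

Which bonds change? C4-C6 breaks, and the ring opens there. No new bond appears between atoms that were unconnected on the left. The other three changes lie in the bonds that remain. C4-C9 rises to a double bond. C5-C6 rises to a double bond. C9-C5 drops to a single bond.

What stands on the right, then? It is an open chain running from C6 through C5 and C9 to C4. C4 now ends the chain, with double bonds to both C9 and its oxygen, and this is the ketene unit. C5 holds the methoxymethyl group and is attached to that unit through C9. C6 holds its cyano group and hydrogen as an alkene carbon, doubly bonded to C5.

What stays untouched? The methoxymethyl and cyano groups keep their own internal bonds on both sides of the arrow, and no atom enters or leaves.

Counted from the minimum at the reactant end of the path, the energies are electronic, at B3LYP-D3(BJ)/def2-SVP in the gas phase; how far a bond has come is measured by the share made of its change in Wiberg bond order from end to end of the path. This step's barrier is 20.5 kcal/mol and its reaction energy -10.1 kcal/mol. At the saddle point C4-C6 measures 2.16 Å (bond order 0.37). At the saddle point the breaking bond has come 60% of its way; its class, 632 steps computed alike, has a median of 59%, with eight of ten from 56% to 63%: this step lies inside that span. Halved at the median of their reaction energies, -1.5 kcal/mol, these steps show a median of 58% at the saddle points of the half with the lower reaction energies and of 60% in the other half: in this class the bonds have come less far at the saddle points of the steps with the lower reaction energies; this step is of the half with the lower reaction energies. From class to class: of the 87 classes computed alike, the third whose median reaction energies are the most downhill (-107.9 kcal/mol to -31.5 kcal/mol) has its classes' saddle points at a median of 27%, the middle third 39%, the third at the uphill end (-9.5 kcal/mol to +39.7 kcal/mol) 51%; this step's class, at -1.5 kcal/mol, is of the last third; for related steps textbooks know this direction, the more downhill the earlier the saddle point, as the Hammond postulate. Within 4 points of the median of this step's class: there lie eight of ten or more of its steps, and so much a next step of the class has to allow for; less far the lower that next step's reaction energy.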